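The first structure is `C=CC(=C)C(N)C=C`, an open-chain amine with three carbon-carbon double bonds and no ring. With labels on the atoms that take part it is written `C=[CH:12][C:9](=[CH2:5])[CH:4]([CH:8]=[CH2:3])[NH2:10]`. The carbon C4 bears one hydrogen and three groups: the amino nitrogen N10, which holds H10 as one of its two hydrogens; a vinyl group made of C8 and the terminal methylene C3; and the carbon C9. C9 is doubly bonded to a methylene of its own, C5, and singly bonded to C12. C12 bears H12 and is doubly bonded to an unlabelled terminal methylene.

An atom keeps its label through the whole chain. Among like atoms of a molecule, which one carries a label on is our convention, no finding. From the first structure to the last, by the labels: C3-H12, H10-C5 and C8-C9 are there at the end and were not at the start; H12-C12, C4-C9 and N10-H10 were there at the start and are not at the end. What does each single step contribute, what does each side look like as drawn, and how high does each saddle point stand?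

In step 1 C3-H12 forms and H12-C12 and C4-C9 break. At the saddle point the reacting atoms C3, H12, C12, C9, C4 and C8 form a ring of six atoms. The product side holds two molecules, `C=C=C=C` and `C/C=C\N`, written with labels as `C=[C:12]=[C:9]=[CH2:5]` and `[CH3:3]/[CH:8]=[CH:4]\[NH2:10]`. One is an unbranched chain of four carbons with three cumulated double bonds, in which C12 and C9 are the two inner carbons and C5 is one of the terminal methylenes. In the amine fragment, C3 is a methyl group that includes H12, the double bond lies between C8 and C4, and N10 on C4 retains both its hydrogens, H10 among them. The slashes draw the methyl and amino groups cis to each other. Set beside the reactant, C3-C8 drops to a single bond, C4-C8 rises to a double bond and C12-C9 rises to a double bond.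

What does this fragmentation cost? All energies here are electronic energies, without zero-point or thermal corrections, at B3LYP-D3/TZVP in the gas phase; a barrier counts from the side before its step, each molecule optimised on its own. The energies are the RGD1 data set's own, at B3LYP-D3/TZVP; the set tied each saddle point to its reaction by a trained classifier and reports no path followed from any of them at a DFT level; bond orders and charges are ours, at B3LYP-D3(BJ)/def2-SVP on its geometries. For the fragmentation the calculation finds a barrier of 68.8 kcal/mol for step 1, accompanied by a reaction energy of 32.3 kcal/mol for step 1. Read in the other direction, the entry has a reverse barrier of 36.5 kcal/mol for step 1.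

How far has each bond changed in the one structure at the top? By bond order is meant the Wiberg bond order in the IAO basis, by charge the IAO charge, at B3LYP-D3(BJ)/def2-SVP on the data set's geometries. The optimised structure has 1.37 Å for C3-H12 and 1.40 Å for H12-C12 and 2.33 Å for C4-C9 at the saddle point of step 1. H12 is held by its two carbons with a bond order of 0.49 for C3-H12 and a bond order of 0.42 for H12-C12. The breaking carbon-carbon bond is left with a bond order of 0.29 for C4-C9. The three bonds that only change their order show a bond order of 1.52 for C12-C9, a bond order of 1.46 for C4-C8 and a bond order of 1.31 for C3-C8. These values describe a single geometry and make no statement about time.

The second step takes the two fragments as its reactants. In step 2 H10-C5 and C8-C9 form and N10-H10 breaks. By the labels, C9 is an inner carbon of the cumulene and C5 the methylene next to it; C8 is the carbon of the amine that bears the methyl group, and H10 stands on N10. At the saddle point the reacting atoms H10, C5, C9, C8, C4 and N10 form a ring of six atoms. The product is one molecule, `[H]/N=C/C(C)C(C)=C=C`, with labels `[H]/[N:10]=[CH:4]/[CH:8]([CH3:3])[C:9]([CH3:5])=[C:12]=C`. In it C8 is a saturated carbon bonded to one hydrogen, to the methyl carbon C3, to C4 and to C9. N10 retains one hydrogen, drawn trans to C8 across the carbon-nitrogen double bond. C5 is a methyl group that includes H10, and C9 is the substituted terminus of an allene whose central carbon is C12. Set beside the reactants, N10-C4 rises to a double bond, C4-C8 drops to a single bond and C5-C9 drops to a single bond.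

The computed cost of joining the fragments in this way is a barrier of 25.2 kcal/mol for step 2. Beside it stand a reaction energy of -30.6 kcal/mol for step 2 and a reverse barrier of 55.8 kcal/mol for step 2. Which of the two new bonds has come further at the saddle point? The geometry there has 2.03 Å for H10-C5 and 1.91 Å for C8-C9 and 1.05 Å for N10-H10 at the saddle point of step 2. The new carbon-carbon bond shows a bond order of 0.52 for C8-C9, and the two bonds to H10 show a bond order of 0.11 for H10-C5 and a bond order of 0.79 for N10-H10. Around the rest of the ring the calculation gives a bond order of 1.34 for N10-C4, a bond order of 1.33 for C4-C8 and a bond order of 1.46 for C5-C9.

With the final side reached, the two entries can be laid on one energy scale, and it matters what such a scale does and does not show. The numbers do not say that a molecule would take this road: the data set holds each step as an entry of its own, and the joining is ours: one entry's product side is the next entry's reactant side, and its energies in the two entries agree within 0.05 kcal/mol. On how a height on this scale is made: the products of step 1 lie 32.3 kcal/mol above the starting molecule; step 2's barrier is 25.2 kcal/mol; so its saddle point lies 57.5 kcal/mol above the starting molecule. Among all the points, the highest point of this chain is the saddle point of step 1, 68.8 kcal/mol above the starting molecule. As for the two ends, this chain ends 1.7 kcal/mol above the starting molecule. On the comparison of the two steps: step 1 has the largest barrier, 68.8 kcal/mol, which is also the largest rise to any later saddle point: judged by electronic energy, it is the slowest step of this chain.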